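The one bond that has to break in `COC(OC)[C:1]1=[CH:5][CH:3]=[CH:7][S:8][C:9]1(C)C>>COC(OC)[C:1](/[CH:5]=[CH:3]\[CH:7]=[S:8])=[C:9](C)C` is S8-C9, and no bond forms between atoms that start unbonded. The reactant is a six-membered ring of five carbons and one sulfur. Within it, S8 is joined to C7 and to C9, the saturated ring carbon, which bears two methyl groups. Next to C9 stands C1, which carries a dimethoxymethyl group, the one substituent on the unsaturated part of the ring. A double bond links C1 to C5, a second links C3 to C7, and each of C5, C3 and C7 bears one hydrogen. The product is an open chain. In it, C9-C1 rises to a double bond. C1-C5 drops to a single bond, while C5-C3 rises to a double bond, with C1 and C7 cis across it. C3-C7 drops to a single bond, and S8-C7 rises to a double bond, which leaves S8 as a thiocarbonyl sulfur at the end of the chain, bonded to C7 alone. A card (a summary in numbers, counted over reactions of one class) of this reaction's class rests on 37 reactions that we have computed ourselves; each is, as drawn, a six-electron ring opening of a 2H-thiopyran, in which the bond from sulfur to the saturated ring carbon breaks, to an open-chain thiocarbonyl compound with a cis middle double bond; all of them start from 2,2-dimethyl-2H-thiopyran, a 2,2-dimethyl-2H-thiopyran with one further group at position 3, 4, 5 or 6, or a 2H-thiopyran whose only group stands at position 6. A barrier counts from the minimum at the reactant end of the path; all energies are electronic, at ωB97M-V/def2-TZVP//B3LYP-D3(BJ)/def2-SVP in the gas phase. 31.6 kcal/mol is the card's median barrier, and 30.2 kcal/mol to 32.4 kcal/mol holds eight of ten of its barriers. How far the median of the others carries as an estimate, the members show: left out in turn and given it, they are missed by 1.2 kcal/mol on the mean; for 89% of them it lies within two kcal/mol. Made without this reaction, the estimate is 31.5 kcal/mol. Computed, this reaction's barrier comes to 32.4 kcal/mol. Of the card's barriers eight in ten fill a range, and this one lies at its upper edge, within 0.1 kcal/mol of that end. The estimate missed by 0.9 kcal/mol, too low; that is smaller than the card's mean error of 1.2 kcal/mol. At the saddle point, the card has S8-C9 between 2.61 Å and 2.70 Å in eight of ten reactions and estimates 2.65 Å; calculated: 2.70 Å.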